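Read the reactant `O=[C:5](O)/[CH:8]=[CH:1]\[OH:4]` as drawn. C5 is the carbon of a carboxylic acid group and is bonded to C8. C8 and C1 are the two carbons of a double bond, each with one hydrogen, and C1 carries the hydroxyl oxygen O4. The acid group and the hydroxyl group stand on the same side of the double bond. The products are `O=[C:5](O)[OH:4]` and `[CH:1]#[CH:8]`. In the product O4 is bonded to C5, so C5-O4 forms. C5-C8 breaks and C1-O4 breaks. What is left of the two alkene carbons is drawn with a triple bond. The four reacting atoms C1, C8, C5 and O4 make up a ring of four atoms at the transition state.

What would one say from the structures alone? The forecaster reasoned that two strong bonds to alkene carbons have to be given up. It reasoned further that the alkyne fragment is rich in energy, and it therefore expected a very high barrier. The forecaster thought that the acid carbon could take on O4 and become tetrahedral-like, so that the new carbon-oxygen bond should be fairly short at the saddle point. The forecaster expected the carbon-carbon bond to the acid group to be clearly stretched there. When it turned its two lengths into shares of bond order, the forecaster judged that the cleavage of the carbon-carbon bond would be somewhat further along than the making of the carbon-oxygen bond.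

The RGD1 data set gives the saddle point and the energies: electronic energies at B3LYP-D3/TZVP in the gas phase, each side as the set optimised it, each molecule on its own. Ours, on the set's geometries, are the bond orders (Wiberg, IAO basis) and the IAO charges, at B3LYP-D3(BJ)/def2-SVP. The set assigned the saddle point to this reaction with a trained classifier, and it reports no path followed from it at a DFT level.

The optimised saddle point has lengths of 1.55 Å for C5-O4 and 1.81 Å for C5-C8 and 1.97 Å for C1-O4 at the transition state. For the new bond to the acid carbon, the forecast of 1.60 Å for C5-O4 came out 0.05 Å too long, which counts as a hit. The forecast of 1.85 Å for C5-C8 came out 0.04 Å too long, which counts as a hit.

How far has each bond come in this one picture? The bond orders say that C5-O4 has made 68% of its change in bond order, and C5-C8 has made 50% of its change in bond order. The third bond is the one from C1 to the hydroxyl oxygen: C1-O4 has made 69% of its change in bond order. The two alkene carbons show a C1-C8 bond order of 2.28. Concerning the two bonds at C5, the forecast that C5-C8 would be further along than C5-O4 at the transition state does not hold: at the transition state, C5-C8 is less advanced than C5-O4; by the shares of their change, 68% for C5-O4 and 50% for C5-C8. Across the ring as a whole, on average the three forming and breaking bonds stand at 62% of their change in bond order, and the transition state is late.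

Now the energies. The calculation gives an 88.4 kcal/mol barrier above the reactant. On that height, the blind forecast of 90.0 kcal/mol for the barrier came out 1.6 kcal/mol too high, which counts as a hit. Comparing the two sides yields a reaction energy of 42.4 kcal/mol. For the way back there is a reverse barrier above the separate products that comes to 45.9 kcal/mol.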